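Question: in the step `C1CC1[S-:6].CC(C)C[S:8][S:9]C>>C[S:9][S:6]C1CC1.CC(C)C[S-:8]`, which bonds change, what does the transition state look like, how high is the barrier and where does the step end?

S6-S9 has to form and S9-S8 has to break; the drawing shows no other bond changing. The step drawn here, read from left to right, is a thiol-disulfide exchange, in which a thiolate attacks one sulfur of a disulfide and the other sulfur leaves as a thiolate. This calculation treats one thiolate anion and one disulfide in a continuum model of the solvent, with no explicit solvent molecule and with no thiol or added base. Partner A is `[S-:6]C1CC1`, which bears S6, and partner B is `C[S:9][S:8]CC(C)C`, which bears S8 and S9.

Partner A carries a three-membered carbon ring. Its sulfur, S6, bears the negative charge as drawn. S9 carries a methyl group, and S8 carries a branched chain of four carbons, joined through a methylene end. S9 is therefore the sulfur that changes its neighbour: on the right-hand side it is bonded to S6, and S8 stands alone with the negative charge.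

Several questions stand open. How long are the two sulfur-sulfur contacts at the saddle point? How far has each bond changed there? Which partner hands over charge, and what does it cost to bring each partner into shape?

The optimised structure has 2.49 Å for S6-S9 and 2.52 Å for S9-S8 at the transition state. The ends of the path supply the reference lengths, S9-S8 at 2.09 Å at the reactant end of the path and S6-S9 at 2.10 Å at the product end of the path. By bond order is meant the Wiberg bond order in the IAO basis, by charge the IAO charge, at B3LYP-D3(BJ)/ma-def2-SVP (with p functions on hydrogen). In these terms the saddle point has S6-S9 with a bond order of 0.49 at the transition state and S9-S8 with a bond order of 0.48. S6-S9 stands at 49% of its change in bond order, and S9-S8 stands at 52% of its change in bond order. Where between reactant and product does this structure lie? The saddle point is central, with a synchronicity of 0.97 at the transition state.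

Which partner gives up charge? Partner A has given up 0.54 e of charge at the transition state, and partner B has taken up 0.54 e of charge at the transition state. The sulfur of partner A shows the shift directly: the path opens with a charge of -0.87 e on S6 at the reactant end of the path, and the saddle point has a charge of -0.39 e on S6 at the transition state. The departing sulfur shows a charge of -0.02 e on S8 at the reactant end of the path and then a charge of -0.45 e on S8 at the transition state.

Now the energies. What follows is electronic energy at ωB97M-V/def2-TZVP on geometries from B3LYP-D3(BJ)/ma-def2-SVP (with p functions on hydrogen) in a conductor-like polarizable continuum model of water, with each barrier counted from the separated molecules, wherever nothing else is named; the geometries were optimised in that medium too. What does the shape of the saddle point cost each partner? The electronic distortion energy of partner A at B3LYP-D3(BJ)/ma-def2-SVP (with p functions on hydrogen) in a conductor-like polarizable continuum model of water, 0.2 kcal/mol, is smaller than that of partner B, 20.7 kcal/mol. Set against these costs stands an electronic interaction energy of -18.4 kcal/mol between the two distorted partners at the transition state at B3LYP-D3(BJ)/ma-def2-SVP (with p functions on hydrogen) in a conductor-like polarizable continuum model of water.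

How high is the barrier? On the geometries optimised at B3LYP-D3(BJ)/ma-def2-SVP (with p functions on hydrogen), the saddle point's and those of the minima on both sides, the barrier in electronic energy above the separated molecules in a conductor-like polarizable continuum model of water comes to 2.6 kcal/mol at B3LYP-D3(BJ)/ma-def2-SVP (with p functions on hydrogen), 4.5 kcal/mol at B3LYP-D3(BJ)/def2-TZVP, 9.0 kcal/mol at M06-2X/def2-TZVP, 12.5 kcal/mol at ωB97X-D/def2-TZVP and 10.3 kcal/mol at ωB97M-V/def2-TZVP.

Where does the step end? The calculation closes it with a reaction energy of 1.6 kcal/mol at ωB97M-V/def2-TZVP//B3LYP-D3(BJ)/ma-def2-SVP (with p functions on hydrogen) in a conductor-like polarizable continuum model of water, in electronic energy, between the separate, relaxed molecules of the two sides.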